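`C[C:5]1=[C:3](F)[CH2:8][S:7](=O)(=O)[CH2:6]1>>C[C:5]([C:3](F)=[CH2:8])=[CH2:6].O=[S:7]=O`

`C[C:5]1=[C:3](c2ncco2)[CH2:8][S:7](=O)(=O)[CH2:6]1>>C[C:5]([C:3](c1ncco1)=[CH2:8])=[CH2:6].O=[S:7]=O`

As drawn, from left to right, either reaction is a cheletropic loss of sulfur dioxide from a 3-sulfolene to a diene.

The single change between the two structures is the group on C3: a fluorine atom in the fluoro member, an oxazole ring in the oxazol-2-yl member. That oxazole ring has five atoms, three carbons, one nitrogen and one oxygen, and it is attached through the carbon between nitrogen and oxygen. Each starting molecule is built on a five-membered ring of four carbons and one sulfur, and the sulfur carries two oxygens. Going round that ring from S7, the atoms are C6, C5, C3 and C8. C5 carries a methyl group and is double-bonded to C3, and C6 and C8 are methylene carbons bonded to S7. In both reactions two bonds break, C8-S7 and C6-S7. C3-C5 drops to a single bond, C8-C3 rises to a double bond, and C5-C6 rises to a double bond. C3, the atom with the group, sits next to C8, one end of the breaking C8-S7 bond, and it is itself one end of C3-C5 and of C8-C3. The products are sulfur dioxide, made of S7 and its two oxygens, and an open-chain diene with the methyl group on C5 and the varied group on C3.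

The kind of energy and the level stay the same throughout: electronic energy, at B3LYP-D3(BJ)/def2-SVP; no lower barrier is named where the two lie within 1.0 kcal/mol; each structure is the one optimised in the gas phase, and the solvent model is laid on it by a single point; a barrier means, for both members, the height above the reactant at its lowest located minimum.

The fluoro member comes to a barrier of 20.0 kcal/mol in the gas phase, the oxazol-2-yl member to one of 22.1 kcal/mol: the two lie 2.1 kcal/mol apart, and the fluoro member has the lower barrier.

For the fluoro member the barrier in a conductor-like polarizable continuum model of toluene is 20.6 kcal/mol, for the oxazol-2-yl member it is 23.0 kcal/mol; between the two lies a gap of 2.4 kcal/mol, the fluoro member being the lower.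

The fluoro member's barrier moves by +0.6 kcal/mol from the gas phase to the conductor-like model of toluene, the oxazol-2-yl member's by +0.9 kcal/mol; the oxazol-2-yl member's barrier less the fluoro member's makes a gap of +2.1 kcal/mol before the change and of +2.4 kcal/mol after, a move of 0.3 kcal/mol.

Over 397 counted pairs, made of 293 reactions of this class, a gap moves by 0.4 kcal/mol in the median where a barrier moves by 0.6 kcal/mol (sizes alone), and by 0.8 kcal/mol or less in eight pairs of ten; the order that is called in the gas phase, in 225 pairs, stands in the conductor-like model of toluene in 197, is turned round in none and is too close to call in 28; this pair is among those counted.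

With a further pair of the class in view, take the gap in the gas phase as the estimate of the gap in the conductor-like model of toluene, usually to within 0.8 kcal/mol; a barrier by itself moves by 0.6 kcal/mol in the median, more than a gap (0.4 kcal/mol) but less than twice as far; what is counted is how the change of medium carries through a pair, not the error of the continuum model.

Here the gap moves by 0.3 kcal/mol and so lies within the 0.8 kcal/mol that eight of ten keep; and the order stands: the lower barrier is the fluoro member's in the gas phase and in the conductor-like model of toluene.

How often such an estimate holds was counted on some computed cases of the class; for further cases it may hold less often.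

Outside that comparison, on the same geometries, the more reliable ωB97M-V/def2-TZVP gives gas-phase barriers of 33.9 kcal/mol for the fluoro member and 36.9 kcal/mol for the oxazol-2-yl member.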